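`CC1=CC[CH2:4][C@H:2]1[OH:6]`

C4-H6 forms, and O6-H6 and C4-C2 break, in `CC1=CC[CH2:4][C@H:2]1[OH:6]>>C/C(=C/C[CH3:4])[CH:2]=[O:6]`. The steps classed with this one are steps that start from one molecule, taken from two public data sets and computed anew; they share one pattern of bonds with it: a carbon-hydrogen bond forms, a carbon-carbon bond breaks, a hydrogen-oxygen bond breaks and a carbon-oxygen single bond becomes a double bond. The sorting looks at the changing bonds and at which of them share an atom, at nothing beyond in the molecule; the members hold up to 10 non-hydrogen atoms.

The reactant is a cyclopentene ring with a methyl group on one alkene carbon and a secondary alcohol on the ring carbon next to it. That alcohol carbon is C2, the one stereocentre of the molecule as drawn: it bears O6, one hydrogen, the methyl-bearing alkene carbon and the ring methylene C4. O6 carries H6, the hydroxyl hydrogen. C4 stands between C2 and a second ring methylene, and that methylene is joined to the alkene methine. The new home of H6 is therefore a carbon two bonds away from O6, with C2 between them. C4-C2 is a bond of the ring, so its loss opens the five-membered ring. At the saddle point the reacting atoms C2, C4, H6 and O6 form a ring of four atoms. The product is an open-chain unsaturated aldehyde: C4 is now a terminal methyl group bearing the former H6, and C2-O6 rises to a double bond. C2, with its one hydrogen and the methyl-bearing alkene carbon, is the carbon of the aldehyde group.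

Measured from the minimum at the reactant end of the path, the two barriers share one level, B3LYP-D3(BJ)/def2-SVP, which also gave geometries and harmonic frequencies; the gas counts as ideal, 1 atm, 298.15 K; in this class one molecule passes through the saddle point. To reach a free energy of activation the electronic barrier is corrected for zero-point energy, for thermal enthalpy and, through minus the temperature times its change, for entropy. In free energy the barrier of this step reads 78.9 kcal/mol, in electronic energy 84.0 kcal/mol: they differ by the correction, -5.1 kcal/mol. A lone molecule gives up neither its translation nor much of its rotation on the way up, so the entropy term stays small: -0.1 kcal/mol. Among 191 steps of this class the correction runs from -6.4 kcal/mol to -3.9 kcal/mol in four cases of five, with -5.2 kcal/mol as its median; the step told here lies inside that range. A margin of 1.3 kcal/mol around the electronic barrier less 5.2 kcal/mol took in at least four in five of these steps: keep it for a further step. On this step the rule predicts 78.8 kcal/mol, the calculation finds 78.9 kcal/mol, 0.1 kcal/mol away, inside the margin.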